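How does the step `CC[CH:8]=[N+:3]=[N-:6].C[C:9](C)=[S:5]>>CC[C@@H:8]1[N:3]=[N:6][C:9](C)(C)[S:5]1` run, and which bonds change on the way?

Let us begin with the frontier orbitals of the two molecules. Partner A is `CC[CH:8]=[N+:3]=[N-:6]`, which bears N3, N6 and C8, and partner B is `C[C:9](C)=[S:5]`, which bears S5 and C9. On the filled side, the calculation places the HOMO of partner A at -5.7 eV at B3LYP-D3(BJ)/def2-SVP beside the HOMO of partner B at -5.8 eV at B3LYP-D3(BJ)/def2-SVP. On the empty side stand the LUMO of partner A at -1.2 eV at B3LYP-D3(BJ)/def2-SVP and the LUMO of partner B at -1.9 eV at B3LYP-D3(BJ)/def2-SVP. Which pairing of a filled orbital with an empty one lies closer? The gap from the HOMO of partner A to the LUMO of partner B at B3LYP-D3(BJ)/def2-SVP, 3.8 eV, is smaller than the gap from the HOMO of partner B to the LUMO of partner A at B3LYP-D3(BJ)/def2-SVP, 4.6 eV.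

Now read the drawing. The step drawn here, read from left to right, is a 1,3-dipolar cycloaddition of a diazo compound to a thiocarbonyl group. The product holds a ring of five atoms: C8, N3, N6, C9 and S5. Two bonds form, C8-S5 and N6-C9. C8-N3 drops to a single bond, and S5-C9 drops to a single bond. C8 carries an ethyl group and a hydrogen, and C9 carries two methyl groups.

How long are the new bonds at the transition state? The saddle point, with a single imaginary frequency of 301i cm-1, has C8-S5 at 2.51 Å and N6-C9 at 2.26 Å at the transition state. In the finished ring the optimised structure has a C8-S5 distance of 1.84 Å at the product end of the path and an N6-C9 distance of 1.48 Å.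

Charges are IAO charges and bond orders are Wiberg bond orders in the IAO basis, at B3LYP-D3(BJ)/def2-SVP. How far has each new bond come, and does one run ahead of the other? The bond order of C8-S5 at the transition state, 0.30, and that of N6-C9, 0.29, are about the same, and the two forming bonds have made 29% of their change in bond order on average at the transition state. Along the path C8-S5 and N6-C9 change together, and C8-S5 and N6-C9 are about equally far along at the transition state. This is an early transition state, and the path has a single stage.

Which way does charge move? Partner A has given up 0.17 e of charge at the transition state, and partner B has taken up 0.17 e of charge at the transition state.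

Now for the energies. The level is PBE0-D3(BJ)/def2-SVP//B3LYP-D3(BJ)/def2-SVP in the gas phase, the energies are given in free energy (harmonic, 1 atm) and a barrier is counted from the complex of the two partners, unless something else is named. What does it cost to bend each partner into shape? The electronic distortion energy of partner B at B3LYP-D3(BJ)/def2-SVP in the gas phase, 4.6 kcal/mol, is smaller than that of partner A, 12.2 kcal/mol. Opposite that cost stands an electronic interaction energy of -17.7 kcal/mol between the two distorted partners at the transition state at B3LYP-D3(BJ)/def2-SVP in the gas phase.

How high is the step, and where does it end? The calculation gives a barrier of 8.7 kcal/mol at PBE0-D3(BJ)/def2-SVP//B3LYP-D3(BJ)/def2-SVP in the gas phase, in free energy (harmonic, 1 atm), above the complex of the two partners. The path ends with a -26.1 kcal/mol reaction energy at PBE0-D3(BJ)/def2-SVP//B3LYP-D3(BJ)/def2-SVP in the gas phase, in free energy (harmonic, 1 atm), between the minima at the two ends of the path.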